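How high is the barrier for this step? Before we answer, we put the drawing on the board: `[Pd+:3]([c:5]1nc(N2CCNCC2)nc(c1C)NC(C)C)(<-[OH:4][B-:1]1(OCCO1)[c:2]1ccc(cc1)F)<-[P:6](c1ccccc1)(c1ccccc1)c1ccccc1>>[Pd:3](<-[OH:4][B:1]1OCCO1)([c:2]1ccc(F)cc1)([c:5]1nc(N2CCNCC2)nc(c1C)NC(C)C)<-[P:6](c1ccccc1)(c1ccccc1)c1ccccc1`. The step is the transmetalation of an aryl boronate to palladium. We begin on the metal side. Pd3 holds C5 of a pyrimidine ring; that ring also carries a piperazine ring on the carbon between its ring nitrogens, a methyl group on the carbon next to C5, and an isopropylamino group on the carbon beyond the methyl group. Pd3 carries triphenylphosphine through P6. The remaining contact at palladium is O4, a hydroxy oxygen that gives both electrons to Pd3 and also holds on to B1. Both energies and geometries stem from a neural network potential, OrbMol v2. Now we turn to boron. B1 carries O4, the two ring oxygens of an ethylene glycol ring, and C2 of a para-fluorophenyl ring. The start drawing puts a positive charge on Pd3 and a negative charge on B1, and the end drawing carries neither charge. The para-fluorophenyl ring is the group on the move, travelling from boron to palladium. The bond Pd3-C2 is completed, and C2-B1 is lost.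

The drawing leaves some questions for us. Where does C2 sit before it moves? The drawing leaves it out, but C2 bridges B1 and Pd3 from the start. How are the groups arranged around Pd3? Around Pd3, C2 faces P6 and O4 faces C5 at the top. How far does C2 travel towards palladium? At the top Pd3-C2 stands at 2.14 Å; it is 2.34 Å at the outset and 2.06 Å at the finish. How far has it come away from boron? At the outset C2-B1 is 1.65 Å, at the top 2.05 Å. Does O4 keep its hold on palladium? Pd3-O4 is 2.14 Å at the outset and 2.17 Å at the top. What happens to the bridge itself? At the outset the angle Pd3-C2-B1 is 86°, at the top 76°. What happens at boron as it gives up the aryl ring? The total of the angles between the oxygens at B1 reads 344° at the top, against 328° at the outset and 360° at the finish. What does the phosphine do? Pd3-P6 goes from 2.26 Å at the outset to 2.30 Å at the top and to 2.35 Å at the finish. And what about the line from C5 through palladium to O4? The angle C5-Pd3-O4 is 173° at the outset, 168° at the top and 168° at the finish. The potential approximates ωB97M-V with def2-TZVPD.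

Now we come back to our opening question. Gas-phase electronic energy is meant, counted from the starting minimum. The path from the bridged start to the end complex crosses a saddle point 10.4 kcal/mol above the start. The path was traced from one starting conformer. The end minus the start is -0.6 kcal/mol, too little to call one the lower. This is a single step of the cycle, from a complex treated as already formed.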